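Here is the problem as we set it on the board. Take the step `C=C(C[CH2:6][NH2:3])[C:2](N)=[O:4]>>C=C1C[CH2:6][O:4][C:2]1(N)[NH2:3]`. How high is the barrier, and which of the two forming bonds, C2-N3 or C6-O4, is further along at the transition state? For the convention of the answer: what follows is electronic energy at B3LYP-D3/TZVP in the gas phase wherever nothing else is named, with each barrier counted from the reactant as the data set optimised it on its own. The energies are the RGD1 data set's own, at B3LYP-D3/TZVP; the set assigned the saddle point to this reaction with a trained classifier and reports no path followed from it at a DFT level; bond orders and charges are ours, at B3LYP-D3(BJ)/def2-SVP on the data set's geometries.

We read the structures. In the reactant `C=C(C[CH2:6][NH2:3])[C:2](N)=[O:4]` the amine nitrogen N3 sits on the methylene carbon C6, and C2 is the amide carbon, double-bonded to O4. In the product `C=C1C[CH2:6][O:4][C:2]1(N)[NH2:3]` N3 sits on C2 beside the amino group that C2 had from the beginning, and O4 bridges C2 and C6 in a five-membered ring. So C2-N3 forms, C6-O4 forms, C6-N3 breaks, and C2-O4 drops to a single bond. The four reacting atoms C2, N3, C6 and O4 make a ring of four atoms at the saddle point. That leaves us three questions: how high the climb is, how long the two bonds at C6 are at the saddle point, and how far each bond has changed there.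

What would one expect from the structures alone? The forecaster reasoned that a four-centred exchange of single bonds should be costly. It reasoned that the oxygen would have to displace nitrogen from the same side of the saturated carbon, since the small ring would forbid a back-side approach. The forecaster judged the amide oxygen a weak nucleophile and the unprotonated amine a poor leaving group. It thought that the amide carbon would be deactivated toward addition by its own amino group. The forecaster assumed that the product would offer no great thermodynamic pull. The forecaster concluded that both bonds at C6 should be partly stretched at the saddle point, with making and breaking about evenly balanced.

Now the height. For this step the calculation gives a barrier of 88.7 kcal/mol in electronic energy at B3LYP-D3/TZVP in the gas phase (above the reactant as the data set optimised it on its own). On the barrier: the blind forecast of 58.0 kcal/mol for the barrier in electronic energy at B3LYP-D3/TZVP in the gas phase (above the reactant as the data set optimised it on its own) lies 30.7 kcal/mol under the calculated value. For the balance of the two sides the calculation gives an 18.9 kcal/mol reaction energy in electronic energy at B3LYP-D3/TZVP in the gas phase (between the molecules of the two sides, each as the data set optimised it on its own). For the way back it gives a reverse barrier in electronic energy at B3LYP-D3/TZVP in the gas phase (above the product as the data set optimised it on its own) that comes to 69.9 kcal/mol.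

Next the geometry of the four-membered ring. The calculated saddle point shows lengths of 1.49 Å for C2-N3 and 2.29 Å for C6-O4 and 2.23 Å for C6-N3 at the transition state. On the forming bond at C6: the forecast of 2.00 Å for C6-O4 is 0.29 Å shorter than the calculated value. On the breaking bond at C6: the forecast of 2.10 Å for C6-N3 is 0.13 Å shorter than the calculated value and counts as a hit.

Finally, how far has each bond changed? A word on the measures we use: the charges are IAO charges and the bond orders are of Wiberg's kind, in the IAO basis, at B3LYP-D3(BJ)/def2-SVP on the data set's geometries. For the two forming bonds the calculation says that C2-N3 has made 89% of its change in bond order at the transition state, and C6-O4 has made 37% of its change in bond order. For the breaking bond, C6-N3 has made 64% of its change in bond order. By this measure breaking at C6 runs ahead of making, where the forecaster expected the two to be about evenly balanced. The carbonyl bond shows a C2-O4 bond order of 1.11. On where the saddle point stands between the two sides: this is a late transition state. For how evenly the changes are shared, the calculation gives a synchronicity of 0.79 at the transition state.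

The answer: a barrier of 88.7 kcal/mol in electronic energy at B3LYP-D3/TZVP in the gas phase (above the reactant as the data set optimised it on its own); C2-N3 further along than C6-O4 at the transition state.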